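Notes for later, on what "the barrier" means for this one. Reading `CCOC(c1c2-c(ccccc2)c(C(=O)OCC)[c:3]1[O-:2])=O.[Br:5][CH2:1]C=C>>c1c2c([c:3]([O:2][CH2:1]C=C)c(c-2cccc1)C(=O)OCC)C(OCC)=O.[Br-:5]` as drawn: O2 carries the negative charge and is bonded to C3, and both ring neighbours of C3 carry an ethyl ester group. C1 is a methylene carbon between the vinyl group and Br5. The substrate has a five-membered ring fused to a seven-membered ring, and both ester groups stand on the five-membered ring. Across the step O2-C1 forms and C1-Br5 breaks, leaving bromide as the second product.

The drawing shows an SN2 attack on an alkyl halide by an aryloxide.

One saddle point, several numbers, all correct. What do I write down as the barrier? How far apart do the numbers lie when the kind of energy changes? And what happens to the count when its zero moves?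

For the energies, the measure is gas-phase electronic energy, from the separate molecules, except where stated. A neural network potential named OrbMol v2 produced both energies and geometries. This step carries a barrier of 4.3 kcal/mol, in electronic energy, above the separate molecules. The path was followed from one starting conformer.

Next comes the kind of energy, going from the bare electronic energy to free energy with low modes after Grimme. That treatment places each vibration's share between that of an oscillator and that of a free rotor, the softer the vibration the closer to the rotor. In free energy (298 K and 1 atm, low modes treated after Grimme), the barrier counted from the separated molecules is 12.2 kcal/mol above its value in electronic energy. The step then carries a barrier of 16.5 kcal/mol, in free energy, above the isolated molecules.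

Now the zero. With two partners, the count can begin at the separated molecules or at the minimum that the two form together on the reactant side. For that second choice this step carries a barrier of 17.4 kcal/mol, in electronic energy, above the complex of the two partners. The electronic barrier is 13.1 kcal/mol higher from the two partners' complex than from the separated molecules. Back in free energy, the step carries a barrier of 16.0 kcal/mol, in free energy, above the complex of the two partners. The potential mimics ωB97M-V in def2-TZVPD.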